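The groups on and next to the reacting atoms can be read off the labelled reaction `C[C:5](=[O:4])[CH:8]=[C:3]=[O:7].COC[C:9]#[CH:10]>>COC[c:9]1[o:4][c:5](C)[cH:8][c:3](=[O:7])[cH:10]1`. As drawn, from left to right, this step is a [4+2] cycloaddition of an alpha-oxoketene with an alkyne to a 4H-pyran-4-one. In `C[C:5](=[O:4])[CH:8]=[C:3]=[O:7]`, C3 is the ketene carbon: it carries O7 by a double bond and is joined by a second double bond to C8. C8 bears one hydrogen and the acetyl group, whose carbonyl carbon is C5. C5 carries the methyl group and O4, the carbonyl oxygen of that acetyl group. The chain O4, C5, C8, C3 is the four-atom part of the cycloaddition, with O4 and C3 at its ends. In `[CH:10]#[C:9]COC`, C9 and C10 are the two carbons of the triple bond. C10 is the terminal carbon and bears one hydrogen. C9 bears the methoxymethyl group, a methylene linked through an ether oxygen to a methyl group, and the two alkyne ends therefore carry different substituents. Two bonds form: O4-C9 joins the acetyl oxygen to the substituted alkyne carbon, and C3-C10 joins the ketene carbon to the terminal alkyne carbon. O4-C5 drops to a single bond, C8-C3 drops to a single bond, and C5-C8 rises to a double bond. C9-C10 goes from a triple to a double bond. The product is a six-membered ring holding O4 as its ring oxygen, with the methoxymethyl group on C9 to one side of it, the methyl group on C5 to the other, and O7 as the carbonyl oxygen on C3. On geometries from B3LYP-D3(BJ)/def2-SVP throughout: electronic energies in the gas phase, with barriers from the separated molecules. At M06-2X/def2-TZVP this step's barrier is 20.9 kcal/mol, at ωB97M-V/def2-TZVP 20.0 kcal/mol: a move by -0.9 kcal/mol. The 127 steps of its class computed alike show -1.0 kcal/mol in the median for that change, eight of ten between -1.6 kcal/mol and -0.3 kcal/mol: this step lies inside that span. What to allow for on a next step of this class computed alike: 0.7 kcal/mol around the barrier at M06-2X/def2-TZVP with the class's median added, as in eight of ten or more of these steps. On this step itself 20.9 kcal/mol with the median added gives 19.9 kcal/mol, 0.1 kcal/mol from the 20.0 kcal/mol at ωB97M-V/def2-TZVP: within that allowance; with nothing added the two barriers lie 0.9 kcal/mol apart; this step is one of the 127 steps counted.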